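The atom labels mark the bonds to be made and changed: `N[C:2](N)=[C:1](N)C[C:6](O)=[O:4]>>N[C:2]1(N)[O:4][C@@:6]2(O)C[C@:1]21N`. Sorted by what happens to the bonds, this step stands with steps that start from one molecule, from a public data set, recomputed alike, in which likewise a carbon-carbon bond forms, a carbon-oxygen bond forms, a carbon-carbon double bond becomes a single bond and a carbon-oxygen double bond becomes a single bond. The class takes in which changing bonds share an atom and leaves out all else in a structure; in size the members go up to 9 non-hydrogen atoms. C6-C1 and C2-O4 are the two bonds to make. C2-C1 drops to a single bond, and C6-O4 drops to a single bond. The starting molecule is an open-chain carboxylic acid, four carbons long, with no ring in it. C6 is the acid carbon, and it carries a hydroxyl group and the carbonyl oxygen O4. A methylene group joins C6 to C1. C1 is one end of the carbon-carbon double bond and carries one amino group. C2 is the other end of that double bond and carries two amino groups. The product is a bicycle with five ring atoms. The new C6-C1 bond closes a three-membered carbon ring through the methylene group. The new C2-O4 bond closes a four-membered ring of C1, C2, O4 and C6, and the two rings share C6-C1. C2 now bears its two amino groups, O4 and C1. C6 bears its hydroxyl group, O4, the methylene group and C1, and C1 bears its amino group, the methylene group, C2 and C6. Barriers from the minimum at the reactant end of the path, in electronic energy, in the gas phase, on geometries optimised at B3LYP-D3(BJ)/def2-SVP. This step's barrier is 57.9 kcal/mol at B3LYP-D3(BJ)/def2-SVP and 56.0 kcal/mol at ωB97M-V/def2-TZVP: it moves by -1.9 kcal/mol. Its class, 118 steps computed alike, has a median of -2.7 kcal/mol for that change, with eight of ten from -4.7 kcal/mol to -1.2 kcal/mol: this step lies inside that span. For a next step computed alike expect the barrier at ωB97M-V/def2-TZVP within 2.0 kcal/mol of its barrier at B3LYP-D3(BJ)/def2-SVP plus the class's median: of the steps counted, eight of ten or more bear that out. Left as it stands, this step's 57.9 kcal/mol at B3LYP-D3(BJ)/def2-SVP lies 1.9 kcal/mol from its barrier at ωB97M-V/def2-TZVP; once the median is added the distance is 0.8 kcal/mol (the sum: 55.2 kcal/mol): within the allowance. The 118 steps counted include this step.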